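`C[C:5]1=[CH:2][CH:6]=[CH:8]C1.FC(F)(F)[CH:7]=[O:9]>>C[C@@:5]12C[C@@H:8]([CH:6]=[CH:2]1)[O:9][C@H:7]2C(F)(F)F`

`CO[C:5]1=[CH:2][CH:6]=[CH:8]C1.FC(F)(F)[CH:7]=[O:9]>>CO[C@:5]12C[C@H:8]([CH:6]=[CH:2]1)[O:9][C@@H:7]2C(F)(F)F`

Each of the two reactions drawn here, read from left to right, is a hetero-Diels-Alder reaction of a diene with a heterodienophile.

The methyl member and the methoxy member differ in one group, the one on C5: a methyl group in the former and a methoxy group, bound through its oxygen, in the latter. In each member the diene is a cyclopentadiene, a five-membered carbon ring in which C5 is double-bonded to C2 and C6 to C8, with C2 and C6 joined by a single bond and a methylene carbon closing the ring between C8 and C5. The heterodienophile is the same in both: trifluoroacetaldehyde, whose carbonyl carbon C7 carries a hydrogen and a trifluoromethyl group and is double-bonded to O9. Two bonds form, C5-C7 and C8-O9, and none breaks. C5-C2, C6-C8 and C7-O9 each drop to a single bond, and C2-C6 rises to a double bond. The varied group stands directly on a reacting atom: C5, one end of the diene, where the new bond C5-C7 forms. Each product is a bridged bicyclic ether: a six-membered ring of C5, C2, C6, C8, O9 and C7, spanned by the methylene carbon between C5 and C8. C5 is a bridgehead carrying the methyl or methoxy group, and C7 carries the trifluoromethyl group.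

For either member a barrier is the height above the separated molecules; each structure is the one optimised in the gas phase, with the solvent model added by a single-point calculation; gaps of 1.0 kcal/mol or less are left uncalled; electronic energy and the level B3LYP-D3(BJ)/def2-SVP apply to every barrier here.

In the gas phase the barrier is 6.1 kcal/mol for the methyl member and 8.4 kcal/mol for the methoxy member: the two lie 2.3 kcal/mol apart, and the methyl member has the lower barrier.

In a conductor-like polarizable continuum model of toluene the calculation gives 5.7 kcal/mol for the methyl member and 8.3 kcal/mol for the methoxy member: the two lie 2.6 kcal/mol apart, and the methyl member has the lower barrier.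

The change from the gas phase to the conductor-like model of toluene moves the methyl member's barrier by -0.4 kcal/mol and the methoxy member's by -0.1 kcal/mol; taken as the methoxy member's barrier less the methyl member's, the gap is +2.3 kcal/mol in the gas phase and +2.6 kcal/mol in the conductor-like model of toluene, a move of 0.3 kcal/mol.

With 507 pairs of 515 reactions of this class counted, a barrier's move has a median size of 0.5 kcal/mol, a gap's move one of 0.3 kcal/mol, and eight of ten gaps move by no more than 0.7 kcal/mol; where the gap is called in the gas phase, in 355 pairs, the order holds in the conductor-like model of toluene in 337, turns in none and is too close to call in 18; this pair is among those counted.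

When a further pair of the class is taken up, the estimate of the gap in the conductor-like model of toluene is the gap in the gas phase, to within 0.7 kcal/mol in eight cases of ten; a single barrier moves further, though by less than twice as much: 0.5 kcal/mol in the median against 0.3 kcal/mol; what is counted is what the change of medium does to a pair's gap, not the error of the continuum model.

This pair's own move of the gap, 0.3 kcal/mol, lies within the 0.7 kcal/mol that covers eight cases of ten; the order of the two holds, with the methyl member the lower in the gas phase as in the conductor-like model of toluene.

How often such an estimate holds was counted on some computed cases of the class; for further cases it may hold less often.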